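`CC(=O)[C:5](C)=[N+:8]=[N-:3].FC(F)(F)[C:7]#[CH:1]`

Look at the ring in which everything happens: at the saddle point the reacting atoms C5, N8, N3, C1 and C7 form a ring of five atoms, with the acetyl carbonyl group turned s-trans to the C5-N8 double bond. Where do these atoms come from? C5, N8 and N3 are the diazo chain of `CC(=O)[C:5](C)=[N+:8]=[N-:3]`, with C5 carrying a methyl group and an acetyl group. C7 and C1 are the two carbons of the triple bond in `FC(F)(F)[C:7]#[CH:1]`, and C7 bears the trifluoromethyl group. Which bonds are new? C5-C7 forms and N3-C1 forms, and with them the product `CC(=O)[C@:5]1(C)[N:8]=[N:3][CH:1]=[C:7]1C(F)(F)F` is closed. In the drawings C5-N8 drops to a single bond, and the triple bond between the two alkyne carbons becomes a double bond.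

The saddle point and the minima on both sides of it were optimised at B3LYP-D3(BJ)/def2-SVP, and every other level you will hear about is a single point on those geometries. Two things are open. How high is the barrier at each level? And how does each of those numbers stand against the one from the geometry's own level?

You need a convention at this point. Here it is: what follows is electronic energy at B3LYP-D3(BJ)/def2-SVP in the gas phase wherever nothing else is named, with each barrier counted from the separated molecules.

Now the barriers. The geometry's own level yields a barrier of 9.0 kcal/mol in electronic energy above the separated molecules at B3LYP-D3(BJ)/def2-SVP in the gas phase. Next you meet a barrier of 10.5 kcal/mol in electronic energy above the separated molecules at M06-2X/6-31G(d)//B3LYP-D3(BJ)/def2-SVP in the gas phase. With the other basis set under the same name the calculation finds a barrier of 12.2 kcal/mol in electronic energy above the separated molecules at M06-2X/6-311+G(d,p)//B3LYP-D3(BJ)/def2-SVP in the gas phase. Then comes a barrier of 8.6 kcal/mol in electronic energy above the separated molecules at PBE0-D3(BJ)/def2-SVP//B3LYP-D3(BJ)/def2-SVP in the gas phase. The remaining entry is a barrier of 12.6 kcal/mol in electronic energy above the separated molecules at PBE0-D3(BJ)/def2-TZVP//B3LYP-D3(BJ)/def2-SVP in the gas phase.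

What about the shifts against the geometry's own level? Take them in the same order. Going from B3LYP-D3(BJ)/def2-SVP to M06-2X/6-31G(d)//B3LYP-D3(BJ)/def2-SVP, in electronic energy in the gas phase, raises the barrier, counted from the separated molecules, by 1.4 kcal/mol. Going from B3LYP-D3(BJ)/def2-SVP to M06-2X/6-311+G(d,p)//B3LYP-D3(BJ)/def2-SVP, in electronic energy in the gas phase, raises the barrier, counted from the separated molecules, by 3.1 kcal/mol. Going from B3LYP-D3(BJ)/def2-SVP to PBE0-D3(BJ)/def2-SVP//B3LYP-D3(BJ)/def2-SVP, in electronic energy in the gas phase, moves the barrier, counted from the separated molecules, by 0.4 kcal/mol, which counts as about the same. Going from B3LYP-D3(BJ)/def2-SVP to PBE0-D3(BJ)/def2-TZVP//B3LYP-D3(BJ)/def2-SVP, in electronic energy in the gas phase, raises the barrier, counted from the separated molecules, by 3.6 kcal/mol.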